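The question is which bonds change in `N#CC[C@H:4]1[CH2:8][O:2][C:6]1=O>>N#CC[CH:4]=[CH2:8].O=[C:6]=[O:2]`, between which atoms, and what stands on those atoms. C4 bears one hydrogen and a cyanomethyl group and is the stereocentre of the reactant; its ring neighbour C8 is a methylene carbon, and C6 carries the carbonyl oxygen. As drawn, from left to right, this step is a loss of carbon dioxide from a beta-lactone ([2+2] cycloreversion to an alkene). The ring of the reactant has four atoms, and O2 is its one oxygen. The product side holds two separate molecules: a nitrile with a terminal alkene, and carbon dioxide. Two bonds break: C4-C6 and C8-O2. C4-C8 rises to a double bond, the new alkene bond of the nitrile. The stereocentre is gone there, as C4 is now a doubly bonded carbon with its hydrogen and the cyanomethyl group. O2-C6 rises to a double bond, and C6 ends up with double bonds to two oxygens.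

Each reaction energy is taken between the separate, relaxed molecules of the two sides; both levels are run on one set of geometries, from B3LYP-D3(BJ)/def2-SVP; the comparison is of electronic energies in the gas phase. This step's reaction energy is -15.0 kcal/mol at B3LYP/def2-SVP and -11.9 kcal/mol at B3LYP-D3(BJ)/def2-SVP: a shift of +3.1 kcal/mol. Among the 172 steps counted for this class, the same change of level shifts the reaction energy by +4.2 kcal/mol in the median, by +3.4 kcal/mol to +4.8 kcal/mol in eight of ten; this step, one of those counted, lies under that span. For a further step in this class, the estimate of the reaction energy at B3LYP-D3(BJ)/def2-SVP is the value at B3LYP/def2-SVP plus 4.2 kcal/mol, usually to within 0.8 kcal/mol, that span's farthest reach from its median; it is the shift's spread that the margin measures: how near either level comes to the true value is another matter. Applied to this step, the rule turns -15.0 kcal/mol into -10.8 kcal/mol (plus 4.2 kcal/mol); the value computed at B3LYP-D3(BJ)/def2-SVP is -11.9 kcal/mol; 1.1 kcal/mol apart, outside the margin.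

How often such an estimate holds was counted on some computed cases of the class; for further cases it may hold less often.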